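`C[C@@H:2]1[C:7](Cl)=[CH:3][CH2:9][S:5]1(=O)=O`

Two oxygens sit on the sulfur S5 in `C[C@@H:2]1[C:7](Cl)=[CH:3][CH2:9][S:5]1(=O)=O`; its neighbour C2 carries a methyl group and a hydrogen, its other neighbour C9 carries two hydrogens, and C7, next to C2, carries a chlorine. The product side holds `C/[CH:2]=[C:7](/Cl)[CH:3]=[CH2:9]` and `O=[S:5]=O`. The step drawn here, read from left to right, is a cheletropic loss of sulfur dioxide from a 3-sulfolene to a diene. The reactant is a five-membered ring of one sulfur and four carbons. The diene is an open chain of four carbons bearing a methyl group and a chlorine, and the other product is a molecule of three atoms, S5 and its two oxygens. C2-S5 and C9-S5 break, so S5 is left with no bond to carbon. C7-C3, the ring's double bond, drops to a single bond, while C2-C7 and C3-C9 each rise to a double bond. C2 is a stereocentre in the reactant; in the diene, the drawing places the methyl group and the chlorine on opposite sides of C2-C7. One set of geometries, optimised at B3LYP-D3(BJ)/def2-SVP, serves both levels; electronic energies in the gas phase are used throughout; reaction energies are differences between the separate, relaxed molecules of the two sides. From B3LYP-D3(BJ)/def2-SVP to B3LYP-D3(BJ)/def2-TZVP this step's reaction energy goes from 8.1 kcal/mol to 12.4 kcal/mol: a shift of +4.3 kcal/mol. For this class (493 counted steps), shifts run from +2.3 kcal/mol to +5.6 kcal/mol in eight cases of ten, with a median of +4.1 kcal/mol; this step, one of those counted, lies inside that span. For a further step of this class, its reaction energy at B3LYP-D3(BJ)/def2-SVP plus 4.1 kcal/mol stands for the one at B3LYP-D3(BJ)/def2-TZVP, give or take 1.8 kcal/mol, as far as that span reaches from the median; the margin tells how well the one level can stand in for the other in this class, not how accurate either is. This step by the rule: 8.1 kcal/mol plus 4.1 kcal/mol comes to 12.2 kcal/mol, against 12.4 kcal/mol at B3LYP-D3(BJ)/def2-TZVP; the two values lie 0.2 kcal/mol apart, inside the margin.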